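Which carbon of the diene ends up bonded to the aldehyde's oxygen, and by which approach?

Start with what the drawings show. The diene is `Cl[C:1]1=[CH:2]C[CH:7]=[CH:9]1`, a five-membered ring with chlorine on C1. Its diene chain runs C2, C1, C9, C7, and a methylene group links C2 and C7. The aldehyde is `FC(F)(F)[CH:6]=[O:3]`, with the trifluoromethyl group on C6 and the carbonyl oxygen O3. The two ends of the diene differ: C2 is the neighbour of the chlorine-bearing C1, while C7 is the neighbour of C9, which carries hydrogen.

There are two ways to pair the ends. In the para pairing C7-C6 forms and C2-O3 forms. In the meta pairing C2-C6 forms and C7-O3 forms. Each pairing has an endo and an exo version, which gives four paths. In each of them the reacting atoms form a ring of six atoms at the transition state. One example, the endo para path, is `Cl[C:1]1=[CH:2]C[CH:7]=[CH:9]1.FC(F)(F)[CH:6]=[O:3]>>FC(F)(F)[C@H:6]1[C@@H:7]2C[C@@H:2]([C:1](Cl)=[CH:9]2)[O:3]1`.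

What has to be known? How long are the two new bonds at each saddle point? Which of them has come further? How high is each barrier from the common zero?

Geometry comes before energy. The endo para saddle point has lengths of 1.96 Å for C7-C6 and 2.14 Å for C2-O3 at the transition state of the endo para path. Its exo partner has lengths of 1.97 Å for C7-C6 and 2.15 Å for C2-O3 at the transition state of the exo para path. Turning to the other pairing, the exo meta saddle point has lengths of 1.93 Å for C2-C6 and 2.23 Å for C7-O3 at the transition state of the exo meta path, and the endo version shows lengths of 1.95 Å for C2-C6 and 2.18 Å for C7-O3 at the transition state of the endo meta path.

A distance alone says nothing definite about how far a bond has come when one bond joins two carbons and the other a carbon and an oxygen. A second measure is needed, and here the charges are IAO charges and the bond orders are of Wiberg's kind, in the IAO basis, at B3LYP-D3(BJ)/def2-SVP. By that measure, at the transition state of the endo para path, C2-O3 is less advanced than C7-C6, and at the transition state of the exo para path, C2-O3 is less advanced than C7-C6. For the meta pairing, at the transition state of the exo meta path, C2-C6 is further along than C7-O3, and C2-C6 is further along than C7-O3 at the transition state of the endo meta path. As for the place of the saddle point along the way, the transition state is central in all four paths.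

Where does the charge sit on the reacting atoms? The endo para saddle point has C7 with a charge of -0.13 e at the transition state of the endo para path and O3 with a charge of -0.45 e. The endo meta saddle point has C2 with a charge of -0.15 e at the transition state of the endo meta path and O3 with a charge of -0.47 e.

Now the heights, and a convention must be fixed beforehand: what follows is electronic energy at ωB97M-V/def2-TZVP on geometries from B3LYP-D3(BJ)/def2-SVP in the gas phase wherever nothing else is named, with each barrier counted from the separated molecules. The endo para path has a barrier on the endo para path of 12.4 kcal/mol in electronic energy above the separated molecules at ωB97M-V/def2-TZVP//B3LYP-D3(BJ)/def2-SVP in the gas phase. Set against its exo partner, the barrier in electronic energy above the separated molecules at ωB97M-V/def2-TZVP//B3LYP-D3(BJ)/def2-SVP in the gas phase on the exo para path, 14.4 kcal/mol, is higher than that on the endo para path, 12.4 kcal/mol. The exo meta path comes to a barrier on the exo meta path of 11.4 kcal/mol in electronic energy above the separated molecules at ωB97M-V/def2-TZVP//B3LYP-D3(BJ)/def2-SVP in the gas phase. The endo meta path comes to a barrier on the endo meta path of 10.9 kcal/mol in electronic energy above the separated molecules at ωB97M-V/def2-TZVP//B3LYP-D3(BJ)/def2-SVP in the gas phase.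

How wide is the spread across the pairings? In the calculation, from the endo meta path to the endo para path the barrier in electronic energy above the separated molecules at ωB97M-V/def2-TZVP//B3LYP-D3(BJ)/def2-SVP in the gas phase goes up by 1.5 kcal/mol, from 10.9 kcal/mol to 12.4 kcal/mol. Over all four paths, the highest barrier in electronic energy above the separated molecules at ωB97M-V/def2-TZVP//B3LYP-D3(BJ)/def2-SVP in the gas phase in the series is 14.4 kcal/mol, on the exo para path.

Does the product side tell the paths apart? The endo para path has a reaction energy on the endo para path of -19.7 kcal/mol in electronic energy between the separate, relaxed molecules of the two sides at ωB97M-V/def2-TZVP//B3LYP-D3(BJ)/def2-SVP in the gas phase, and the exo meta path has a reaction energy on the exo meta path of -20.8 kcal/mol in electronic energy between the separate, relaxed molecules of the two sides at ωB97M-V/def2-TZVP//B3LYP-D3(BJ)/def2-SVP in the gas phase.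

What remains is the pair of meta paths. Computed side by side, the barrier in electronic energy above the separated molecules at ωB97M-V/def2-TZVP//B3LYP-D3(BJ)/def2-SVP in the gas phase of the endo meta path and that of the exo meta path lie 0.5 kcal/mol apart, which counts as about the same. On the verdict, the endo meta path and the exo meta path lie too close to name a winner.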